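`Fc1ccccc1/[N:2]=[CH:1]/[O:4][c:3]1ccccc1`

Look for the bonds N2-C3 and C3-O4 on the two sides of this step: `Fc1ccccc1/[N:2]=[CH:1]/[O:4][c:3]1ccccc1>>Fc1ccccc1[N:2]([CH:1]=[O:4])[c:3]1ccccc1`. As drawn, from left to right, this step is a Chapman rearrangement.

What do you have on the left? An imidate: the carbon C1 carries one hydrogen, has a double bond to N2 and a single bond to O4. O4 links C1 to C3, and C3 is a ring carbon of a phenyl group. N2 has two partners, C1 and a carbon of the second benzene ring. Where is the fluorine? It stands on that second ring, on the carbon right next to the one bonded to N2. The two ring neighbours of C3 each carry a hydrogen.

What do you have on the right? A formamide. C1 still carries its hydrogen, and O4 is now a carbonyl oxygen with C1 as its one partner. N2 has three carbon partners: C1, C3 and the ring carbon of the fluorinated ring.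

Which bonds differ, then? N2-C3 is the new bond, and C3-O4 is lost, so one bond forms and one breaks: C3 passes from O4 to N2. Now look at the unit between them. O4-C1 rises to a double bond, and C1-N2 drops to a single bond. You can read that straight from the drawing: the double bond at C1 has changed partners, from N2 to O4.

Reaction energies are differences between the reactant and the product, each at its lowest located minimum; all energies are electronic energies in the gas phase; the two levels differ in how the energy is computed, not in the structures: the geometries are those of B3LYP-D3(BJ)/def2-SVP. The reaction energy of this step is -17.3 kcal/mol at B3LYP-D3(BJ)/def2-SVP, -16.5 kcal/mol at B3LYP-D3(BJ)/def2-TZVP: the reaction energy shifts by +0.8 kcal/mol. For this class (151 counted steps), the same change of level shifts the reaction energy by +1.0 kcal/mol in the median, by +0.2 kcal/mol to +1.6 kcal/mol in eight of ten; this step is among those counted and lies inside that span. For a further step in this class, add 1.0 kcal/mol to the value at B3LYP-D3(BJ)/def2-SVP, and the result estimates that step's reaction energy at B3LYP-D3(BJ)/def2-TZVP, usually to within 0.8 kcal/mol (how far that span reaches from its median); it is the shift's spread that the margin measures: how near either level comes to the true value is another matter. On this step: -17.3 kcal/mol plus 1.0 kcal/mol gives -16.3 kcal/mol, where B3LYP-D3(BJ)/def2-TZVP gives -16.5 kcal/mol, a gap of 0.2 kcal/mol, inside the margin.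

How often such an estimate holds was counted on some computed cases of the class; for further cases it may hold less often.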